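I read the drawing first: `F/[CH:9]=[CH:7]/COC/[CH:5]=[CH:1]/[C:3](Cl)=[CH2:2]>>F[C@H:9]1[CH2:2][C:3](Cl)=[CH:1][C@H:5]2COC[C@@H:7]21`. Fluorine sits on C9. Chlorine sits on C3, next to the methylene end C2. C5 and C7 each carry a methylene of the chain, and one ether oxygen joins those two methylenes. That is the tether.

Now the bonds. C2-C9 forms. C5-C7 forms in the same step. C3-C1 rises to a double bond. C2-C3 drops to a single bond. C1-C5 drops to a single bond. C9-C7 drops to a single bond. I count two new bonds. The product holds a six-membered ring fused to a five-membered ring, and the oxygen lies in the five-membered one.

The step drawn here, read from left to right, is an intramolecular Diels-Alder reaction.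

This path has a trans ring fusion at its saddle point. How high should it lie? The forecaster reasoned that neither chlorine nor fluorine would polarize its partner strongly. The forecaster thought the short tether would cost energy on the way to the saddle point. The forecaster expected the trans path to cost a little more than the cis one because the diene would have to twist. It concluded that the barrier would sit slightly above that of an unactivated case. For the overall energy, the forecaster reasoned that two pi bonds would turn into two sigma bonds. It expected the new rings and the fluorine on a saturated carbon to trim that gain.

Now I need a number. Unless something else is named, an energy here is an electronic energy at ωB97M-V/def2-TZVP on geometries from B3LYP-D3(BJ)/def2-SVP in the gas phase and a barrier is counted from the reactant at its lowest located minimum. The calculation gives a barrier of 31.4 kcal/mol in electronic energy above the reactant at its lowest located minimum at ωB97M-V/def2-TZVP//B3LYP-D3(BJ)/def2-SVP in the gas phase. The blind forecast of 28.0 kcal/mol for the barrier in electronic energy above the reactant at its lowest located minimum at ωB97M-V/def2-TZVP//B3LYP-D3(BJ)/def2-SVP in the gas phase proved 3.4 kcal/mol too low.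

Next I ask where the count starts. The path has its own reactant end, and I can count from that minimum as well. The same saddle point then has a barrier of 29.1 kcal/mol in electronic energy above the minimum at the reactant end of the path at ωB97M-V/def2-TZVP//B3LYP-D3(BJ)/def2-SVP in the gas phase.

Now the level of theory. I keep the geometries and change only the energy method. The barrier in electronic energy above the reactant at its lowest located minimum in the gas phase, always with the saddle point and the minima on both sides as optimised at B3LYP-D3(BJ)/def2-SVP, comes to 27.3 kcal/mol at B3LYP-D3(BJ)/def2-SVP, 26.4 kcal/mol at B3LYP-D3(BJ)/6-31G(d), 31.7 kcal/mol at ωB97X-D/6-311+G(d,p) and 31.4 kcal/mol at ωB97M-V/def2-TZVP. I take the shifts one at a time. Set against B3LYP-D3(BJ)/def2-SVP, B3LYP-D3(BJ)/6-31G(d)//B3LYP-D3(BJ)/def2-SVP moves the barrier, counted from the reactant at its lowest located minimum, by 0.9 kcal/mol: the two values count as about the same; both barriers are in electronic energy in the gas phase. Set against B3LYP-D3(BJ)/def2-SVP, ωB97X-D/6-311+G(d,p)//B3LYP-D3(BJ)/def2-SVP raises the barrier, counted from the reactant at its lowest located minimum, by 4.4 kcal/mol; both barriers are in electronic energy in the gas phase.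

Where does the step lead? The step has a reaction energy of -39.1 kcal/mol in electronic energy between the reactant and the product, each at its lowest located minimum at ωB97M-V/def2-TZVP//B3LYP-D3(BJ)/def2-SVP in the gas phase. The blind forecast of -30.0 kcal/mol for the reaction energy in electronic energy between the reactant and the product, each at its lowest located minimum at ωB97M-V/def2-TZVP//B3LYP-D3(BJ)/def2-SVP in the gas phase proved 9.1 kcal/mol too high. The path has a reaction energy of -41.5 kcal/mol in electronic energy between the minima at the two ends of the path at ωB97M-V/def2-TZVP//B3LYP-D3(BJ)/def2-SVP in the gas phase. The path also shows a reaction energy of -38.5 kcal/mol in electronic energy between the minima at the two ends of the path at B3LYP-D3(BJ)/def2-SVP in the gas phase.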